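What exactly changes between the two sides of this step, atom by atom?

Let us read what sits at the reacting atoms in `[CH:4]#[N+:3][O-:8].CC[C:9](C)=[S:5]>>CC[C@@:9]1(C)[O:8][N:3]=[CH:4][S:5]1`: C4 bears a hydrogen and N3, and C9 bears a methyl group, an ethyl group and S5. As drawn, from left to right, this step is a 1,3-dipolar cycloaddition of a nitrile oxide to a thiocarbonyl group. On the left stand two molecules. One is the nitrile oxide, a chain of C4, N3 and O8 with a triple bond C4-N3, a positive charge on N3 and a negative charge on O8. The other is a thiocarbonyl compound with a double bond S5-C9. On the right stands one molecule, a neutral five-membered ring of C9, O8, N3, C4 and S5. Two bonds form: C4-S5 joins the carbon end of the nitrile oxide to sulfur, and O8-C9 joins its oxygen end to the thiocarbonyl carbon. C4-N3 drops to a double bond, and S5-C9 drops to a single bond. The formal charges on N3 and O8 are gone. C9 carries four different groups in the product and is drawn with one configuration.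

Each reaction energy is taken between the separate, relaxed molecules of the two sides; all energies are electronic energies in the gas phase; one set of geometries, optimised at B3LYP-D3(BJ)/def2-SVP, serves both levels. The reaction energy of this step is -42.2 kcal/mol at B3LYP-D3(BJ)/def2-SVP, -48.3 kcal/mol at ωB97M-V/def2-TZVP: a shift of -6.1 kcal/mol. Among the 71 steps counted for this class, the median shift is -7.5 kcal/mol and eight of ten fall between -9.4 kcal/mol and -6.5 kcal/mol; this step is among those counted and lies over that span. As to a further step of the class, the reaction energy at ωB97M-V/def2-TZVP is estimated as the one at B3LYP-D3(BJ)/def2-SVP less 7.5 kcal/mol; 1.9 kcal/mol is the margin, as far as that span reaches from the median; the margin tells how well the one level can stand in for the other in this class, not how accurate either is. Applied to this step, the rule turns -42.2 kcal/mol into -49.7 kcal/mol (less 7.5 kcal/mol); the calculation at ωB97M-V/def2-TZVP has -48.3 kcal/mol, 1.4 kcal/mol away, inside the margin; a step beyond the span's end nearer the median can still lie inside the margin, which is the span's longer side.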